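In `CC(C)/[CH:2]=[S+:3]/[O-:7]` an isopropyl group sits on C2, and C2 is doubly bonded to S3, which carries the positive charge and bears the negatively charged O7. In `CC[C:5](C)=[CH2:8]` C5 carries a methyl and an ethyl group, while C8 is a bare methylene end. The whole step is `CC(C)/[CH:2]=[S+:3]/[O-:7].CC[C:5](C)=[CH2:8]>>CC[C@:5]1(C)[C@H:2](C(C)C)[S:3][O:7][CH2:8]1`.

As drawn, from left to right, this step is a 1,3-dipolar cycloaddition of a sulfine (a thiocarbonyl oxide) to an alkene.

Which bonds change? C2-C5 forms and O7-C8 forms, while C2-S3 drops to a single bond and C5-C8 drops to a single bond. In the drawn product C2, S3, O7, C8 and C5 make up a ring of five atoms, with C5 now quaternary and C2 bearing the isopropyl group and S3.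

How high should the climb be? The forecaster reasoned that a sulfine is a dipole of limited stabilisation, and that this should keep its intrinsic barrier in check. It expected the new link between a branched carbon at C2 and a quaternary carbon at C5 to add to that barrier.

How far should the step fall? The forecaster reasoned that turning two pi bonds into a carbon-carbon and a carbon-oxygen sigma bond should release energy. It expected the weak sulfur-oxygen single bond and the substituted ring of the product to hold part of that back.

Now the calculation, and first the saddle point. For all that comes, energies are given in electronic energy at ωB97M-V/def2-TZVP//B3LYP-D3(BJ)/def2-SVP in the gas phase, unless something else is named, and a barrier is counted from the separated molecules. The climb comes out as a barrier of 24.1 kcal/mol in electronic energy above the separated molecules at ωB97M-V/def2-TZVP//B3LYP-D3(BJ)/def2-SVP in the gas phase. The blind forecast of 17.0 kcal/mol for the barrier in electronic energy above the separated molecules at ωB97M-V/def2-TZVP//B3LYP-D3(BJ)/def2-SVP in the gas phase lies 7.1 kcal/mol under the calculated value.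

From which point is that climb counted? The separated molecules are one zero, and the complex that the two partners form is another. That second zero yields a barrier of 27.1 kcal/mol in electronic energy above the complex of the two partners at ωB97M-V/def2-TZVP//B3LYP-D3(BJ)/def2-SVP in the gas phase. Counted from the complex of the two partners the barrier in electronic energy at B3LYP-D3(BJ)/def2-SVP in the gas phase is 6.1 kcal/mol higher than counted from the separated molecules. Keep basis-set superposition in mind: with a double-zeta basis, partners that sit close use each other's basis functions, so the complex and the saddle point both come out a few kcal/mol too low relative to the separated molecules.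

What do other levels make of the same geometries? With the saddle point and the minima on both sides kept as optimised at B3LYP-D3(BJ)/def2-SVP, the barrier in electronic energy above the separated molecules in the gas phase comes to 12.5 kcal/mol at B3LYP-D3(BJ)/def2-SVP, 23.8 kcal/mol at M06-2X/def2-TZVP, 20.8 kcal/mol at PBE0-D3(BJ)/def2-TZVP, 19.9 kcal/mol at ωB97X-D/6-311+G(d,p) and 24.1 kcal/mol at ωB97M-V/def2-TZVP. Set against the geometry's own level, going from B3LYP-D3(BJ)/def2-SVP to M06-2X/def2-TZVP//B3LYP-D3(BJ)/def2-SVP, in electronic energy in the gas phase, raises the barrier, counted from the separated molecules, by 11.3 kcal/mol. In the same comparison, going from B3LYP-D3(BJ)/def2-SVP to PBE0-D3(BJ)/def2-TZVP//B3LYP-D3(BJ)/def2-SVP, in electronic energy in the gas phase, raises the barrier, counted from the separated molecules, by 8.3 kcal/mol. The third such pair completes the set: going from B3LYP-D3(BJ)/def2-SVP to ωB97X-D/6-311+G(d,p)//B3LYP-D3(BJ)/def2-SVP, in electronic energy in the gas phase, raises the barrier, counted from the separated molecules, by 7.4 kcal/mol.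

Where does the step lead? The path has a reaction energy of -25.2 kcal/mol in electronic energy between the minima at the two ends of the path at ωB97M-V/def2-TZVP//B3LYP-D3(BJ)/def2-SVP in the gas phase. It also has a reaction energy of -29.7 kcal/mol in electronic energy between the minima at the two ends of the path at B3LYP-D3(BJ)/def2-SVP in the gas phase. The two sides show a reaction energy of -31.3 kcal/mol in electronic energy between the separate, relaxed molecules of the two sides at ωB97M-V/def2-TZVP//B3LYP-D3(BJ)/def2-SVP in the gas phase. The blind forecast of -28.0 kcal/mol for the reaction energy in electronic energy between the separate, relaxed molecules of the two sides at ωB97M-V/def2-TZVP//B3LYP-D3(BJ)/def2-SVP in the gas phase lies 3.3 kcal/mol over the calculated value.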